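The reaction as drawn is `[N-:2]=[N+:9]=[O:3].CCC(=O)/[CH:4]=[CH:7]/C>>CCC(=O)[C@H:4]1[N:2]=[N:9][O:3][C@@H:7]1C`.

Start with the alkene. Its two carbons are C4 and C7, joined by a double bond. C4 carries one hydrogen and a carbonyl group, and the carbon of that carbonyl group in turn bears an ethyl group. C7 carries one hydrogen and a methyl group. The two ends of the double bond thus hold different groups.

The other molecule is a chain of three atoms, with N9 in the middle, N2 at one end and O3 at the other. N9 has a formal positive charge and N2 a formal negative charge. N2 and N9 are drawn with a double bond, and so are N9 and O3.

On the product side, O3-C7 forms and N2-C4 forms, so a ring closes, running through C4, N2, N9, O3 and C7. The ring has five atoms. C7-C4 drops to a single bond, and O3-N9 drops to a single bond. The carbonyl group stays on C4 and the methyl group stays on C7. As drawn, from left to right, this step is a 1,3-dipolar cycloaddition of nitrous oxide to an alkene.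

Now the path, from the reactant end. Here the level is B3LYP-D3(BJ)/def2-SVP in the gas phase, energies are told in electronic energy and a barrier is measured from the complex of the two partners, save where something else is named, and the bond orders are of Wiberg's kind, in the IAO basis.

What are the distances at O3-C7 and N2-C4 on the climb? At 25% of the stretch of the path in which the bonds change, the electronic energy at B3LYP-D3(BJ)/def2-SVP in the gas phase is 22.6 kcal/mol above the complex of the two partners, with O3-C7 at 2.21 Å (bond order 0.17), N2-C4 at 2.26 Å (0.18).

Where does the transition state lie? The transition state lies at 47% of the stretch of the path in which the bonds change. The reacting atoms there form a ring of five atoms, and the carbonyl group on C4 is s-cis: its oxygen stands on the same side of its bond to C4 as the double bond C7-C4.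

How high does the transition state stand? The calculation finds a barrier of 27.0 kcal/mol in electronic energy above the complex of the two partners at B3LYP-D3(BJ)/def2-SVP in the gas phase. Beside it stands a barrier of 30.5 kcal/mol in electronic energy above the complex of the two partners at ωB97M-V/def2-TZVP//B3LYP-D3(BJ)/def2-SVP in the gas phase.

How far have the bond changes come at the transition state? Judged by how far the bond changes have come at the transition state, 41% on average (under 40% early, over 60% late), the transition state is central; the per cent of the stretch says where it lies on the way, which is another measure. Along the path the bonds change in one stage.

And what do O3-C7 and N2-C4 look like on the other side of the transition state? At 51% of the stretch of the path in which the bonds change, the electronic energy at B3LYP-D3(BJ)/def2-SVP in the gas phase is 26.7 kcal/mol above the complex of the two partners, with O3-C7 at 1.97 Å (bond order 0.42), N2-C4 at 2.01 Å (0.47). The point at 51% of that stretch is not the path's end: its energy stands 27.2 kcal/mol above the minimum at the product end of the path. The step as drawn comes out with a -0.5 kcal/mol reaction energy in electronic energy between the minima at the two ends of the path at B3LYP-D3(BJ)/def2-SVP in the gas phase.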